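Start with the groups on and next to the reacting atoms in the reaction as drawn: `CO[C:6]1=[CH:4][C@@H:1]2[C:3](=O)[O:2][C@H:8]1[C:11](SC)=[C:10]2C>>CO[c:6]1[cH:4][cH:1][c:10](C)[c:11](SC)[cH:8]1.O=[C:3]=[O:2]`. As drawn, from left to right, this step is a retro-Diels-Alder loss of carbon dioxide from the bicyclic adduct of a 2-pyrone and an alkyne.

What sits at the reacting atoms? C1 and C8 are the two bridgeheads of the reactant, and each carries one hydrogen. Three bridges of two atoms join them. One runs through C3 and O2, with a carbonyl oxygen on C3. One is the double bond between C4 and C6, with a methoxy group on C6. The third is the double bond between C10 and C11, with a methyl group on C10 and a methylthio group on C11.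

Which bonds break? C1-C3 breaks and C8-O2 breaks, and the bridge of C3 and O2 leaves as carbon dioxide, in which O2-C3 rises to a double bond. And what is new in the other product? You now have a benzene ring made of C1, C4, C6, C8, C11 and C10, where C1 and C8 each bear a hydrogen and two ring neighbours.

In this class one molecule passes through the saddle point; level, geometries and harmonic frequencies: B3LYP-D3(BJ)/def2-SVP, gas phase; both barriers count from the reactant at its lowest located minimum. Zero-point energy is what a molecule's vibrations keep at absolute zero; a barrier takes in its change from starting point to saddle point. -2.0 kcal/mol: that is the correction of this step, whose barrier is 18.0 kcal/mol in electronic energy and 16.0 kcal/mol with zero-point energy. 356 steps of the class are counted: their median correction is -1.7 kcal/mol, and four of five run from -1.9 kcal/mol to -1.5 kcal/mol; this step's correction lies under that range. To estimate a further step of this class, take 1.7 kcal/mol off its electronic barrier and expect to be within 0.2 kcal/mol, as for at least four in five counted steps. On this step the rule predicts 16.3 kcal/mol, the calculation finds 16.0 kcal/mol, 0.3 kcal/mol away, outside the margin.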